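How far along its path does the saddle point of this step lie, and where does that place the step among others of its class? Begin at the reactant end of the path, where no bond has yet started to change. There the two molecules of this reaction stand as drawn on the left of the arrow: `COC(=O)[C:1](C#N)=[N+:7]=[N-:6].C[C:5]#[C:9]C(F)(F)F>>COC(=O)[C@:1]1(C#N)[N:7]=[N:6][C:5](C)=[C:9]1C(F)(F)F`. The step drawn here, read from left to right, is a 1,3-dipolar cycloaddition of a diazo compound to an alkyne.

The first molecule is the diazo compound. Its carbon C1 carries three groups: a methyl ester group, a cyano group and the diazo group. Within the diazo group, C1 is double-bonded to N7, and N7 is double-bonded to the terminal N6. N7 bears the formal positive charge and N6 the formal negative charge. C1 has no hydrogen. The second molecule is an alkyne, with a triple bond between C5 and C9. C5 bears a methyl group and C9 bears a trifluoromethyl group, so each alkyne carbon carries one substituent and neither has a hydrogen.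

Two bonds form in this step. C1-C9 forms between the diazo carbon and the alkyne carbon that bears the trifluoromethyl group. N6-C5 forms between the terminal nitrogen and the alkyne carbon that bears the methyl group. No bond breaks as drawn, and no atom leaves. C1-N7 drops to a single bond, and C9-C5 drops to a double bond. N7-N6 is drawn as a double bond on both sides of the arrow, and the product carries no formal charges on N7 and N6.

Reading round the product, C1 is bonded to N7, N7 to N6, N6 to C5, C5 to C9, and C9 back to C1, which closes a ring. C1 keeps its ester and cyano groups and now has four different neighbours, and the product is drawn with one stereocentre there. C5 keeps its methyl group and C9 its trifluoromethyl group, at the two ends of the ring's carbon-carbon double bond. At the saddle point, the reacting atoms C1, N7, N6, C5 and C9 form a ring of five atoms, and the ester carbonyl group is s-cis to the reacting C1-N7 double bond.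

Counted from the complex of the two partners, the energies are electronic, at B3LYP-D3(BJ)/def2-SVP in the gas phase; how far a bond has come is measured by the share made of its change in Wiberg bond order from end to end of the path. This step's barrier is 23.7 kcal/mol and its reaction energy -31.9 kcal/mol. At the saddle point C1-C9 measures 2.27 Å (bond order 0.28) and N6-C5 measures 2.17 Å (bond order 0.31). The 233 steps of its class, computed alike, have a median of 27% for how far the two forming bonds have come at the saddle point, and eight of ten lie between 23% and 30%; here it is 29% on the mean: this step lies at the upper edge of that span, within a point of its end. Halved at the median of their reaction energies, -44.0 kcal/mol, these steps show a median of 25% at the saddle points of the more downhill half and of 28% in the other half: in this class the bonds have come less far at the saddle points of the more downhill steps; this step is of the less downhill half. Beside two other classes computed alike, from the most downhill on, each with its median reaction energy and the median of how far the bonds have come at its saddle points: this step's class, 233 steps: -44.0 kcal/mol, 27%; a [2+2] cycloaddition of a ketene with a carbonyl compound to a beta-lactone, 342 steps: -30.7 kcal/mol, 34%; a 1,3-dipolar cycloaddition of nitrous oxide to an alkene, 71 steps: +0.9 kcal/mol, 42%. Eight of ten or more of the steps of this step's class keep within 4 points of its median; allow for as much on a next step of the class; less far the more downhill that next step is. At the more reliable ωB97M-V/def2-TZVP the median reaction energy for the 1,3-dipolar cycloaddition of nitrous oxide to an alkene would be about -5 kcal/mol in place of +0.9 kcal/mol, so over half of the steps counted for it are downhill, not uphill.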